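What the forecaster could see was the pair of drawn structures, the list of changing bonds, the level and the medium; what it could not see was any energy, length or bond order from the calculation. The case is `[H]/N=[C:3](/O)[C:8]([OH:1])=[C:6](C)C>>[H]/N=[C:3](/O)[C:6](C)(C)/[C-:8]=[O+:1]/[H]`. In the reactant `[H]/N=[C:3](/O)[C:8]([OH:1])=[C:6](C)C` the carbon C3, which carries an imine nitrogen and a hydroxyl group, is attached to C8. C8 carries the hydroxyl oxygen O1 and is drawn with a double bond to C6, and C6 carries two methyl groups. In the product `[H]/N=[C:3](/O)[C:6](C)(C)/[C-:8]=[O+:1]/[H]` the carbon C3 stands on C6, which now has four carbon neighbours, and C8 is left with two neighbours only, C6 and O1. Two bonds change as drawn: C3-C6 forms and C8-C3 breaks. The three atoms C3, C6 and C8 make up the ring of the transition state.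

From these structures the forecaster reasoned that the step would cost a great deal of energy. It thought that a divalent carbon at C8 should be a high-energy centre whatever the neighbouring oxygen gives to it. The forecaster argued that the two methyl groups on C6 would gain nothing from the change. It reasoned that the migrating carbon could bridge somewhat through its own pi system, and that this should ease the shift only a little. The barrier was expected to be the cost of making the product plus a smaller penalty for the shift itself. On the geometry the forecaster inferred that the transition state should be late. It pictured an unsymmetrical three-membered arrangement, in which the forming bond would already be close to a stretched single bond. The breaking bond was expected to be considerably stretched by then.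

Turning to the calculated saddle point, the geometry comes before the energies. The calculation gives a single imaginary frequency of 512i cm-1, and the path runs in one stage. The migrating carbon starts with C8-C3 at 1.49 Å at the reactant end of the path and ends with C3-C6 at 1.54 Å at the product end of the path. Between these ends the calculation gives lengths of 1.75 Å for C3-C6 and 1.78 Å for C8-C3 at the transition state. How these distances translate into bonding needs a convention: the charges are IAO charges and the bond orders are of Wiberg's kind, in the IAO basis, at B3LYP-D3(BJ)/def2-SVP. With it, the calculation gives a C3-C6 bond order of 0.57 at the transition state and a C8-C3 bond order of 0.52. The two other bonds of the reacting set are described by a C8-O1 bond order of 1.17 and a C8-C6 bond order of 1.23. As a measure of position along the change, the two forming and breaking bonds have made 57% of their change in bond order on average. The carbon that is left behind shows a charge of 0.11 e on C8 at the reactant end of the path and then a charge of -0.05 e on C8 at the transition state.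

The question of height comes next, and it also needs a convention: energies are given in electronic energy at M06-2X/def2-TZVP//B3LYP-D3(BJ)/def2-SVP in the gas phase, unless something else is named, and a barrier is counted from the minimum at the reactant end of the path. The calculation gives a barrier of 64.3 kcal/mol in electronic energy above the minimum at the reactant end of the path at M06-2X/def2-TZVP//B3LYP-D3(BJ)/def2-SVP in the gas phase. The same calculation gives a reaction energy of 47.0 kcal/mol in electronic energy between the minima at the two ends of the path at M06-2X/def2-TZVP//B3LYP-D3(BJ)/def2-SVP in the gas phase. How the height depends on the functional can be read on the same structure: on this one geometry the barrier in electronic energy above the minimum at the reactant end of the path in the gas phase comes to 65.8 kcal/mol at B3LYP-D3(BJ)/def2-SVP, 63.4 kcal/mol at ωB97M-V/def2-TZVP and 64.3 kcal/mol at M06-2X/def2-TZVP.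

The items of the forecast can now be taken one at a time. On the barrier: the blind forecast of 72.0 kcal/mol for the barrier in electronic energy above the minimum at the reactant end of the path at M06-2X/def2-TZVP//B3LYP-D3(BJ)/def2-SVP in the gas phase came out 7.7 kcal/mol too high. On the place of the transition state along the path: the blind forecast that the transition state would be late does not hold: the transition state is central. On the forming bond: the blind forecast of 1.80 Å for C3-C6 at the transition state came out 0.05 Å too long, which counts as a hit. On the breaking bond: the forecast of 2.05 Å for C8-C3 came out 0.27 Å too long.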